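Question: for the fragmentation `C=[C:8]([CH:4]=[C:9](O)O)[CH2:5][CH3:1]>>[CH2:1]=[CH2:5].C=[C:8]=[CH:4][CH:9](O)O`, how high is the barrier at each of the levels applied to it, and how does the number move from one level to the next?

Answer. At the saddle point the reacting atoms form a ring of six: C9, C4, C8, C5, C1 and H1. The ring is read off the reactant `C=[C:8]([CH:4]=[C:9](O)O)[CH2:5][CH3:1]`. C8 carries the ethyl group made of C5 and C1, and H1 is a hydrogen of the terminal carbon C1. C8 is also bonded to C4, and C4 is doubly bonded to C9, the carbon that bears the two hydroxyl groups.

Going round the ring, three bonds change as drawn. C1-H1 breaks. C9-H1 forms, so the hydrogen ends on the carbon with the two hydroxyl groups. C5-C8 breaks, which frees the two carbons of the ethyl group. The remaining three bonds adjust. C5-C1 rises to a double bond and gives ethene, `C=C`. C8-C4 rises to a double bond, so C8 now holds two double bonds in the allene `C=[C:8]=[CH:4][CH:9](O)O`. C9-C4 drops to a single bond.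

Two points are open. How high is the saddle point above the reactant minimum? How does that height respond to a change of level on unchanged structures?

The convention comes before any energy: the level is B3LYP-D3(BJ)/def2-SVP in the gas phase and the energies are given in electronic energy, unless something else is named; a barrier is counted from the minimum at the reactant end of the path. Every other level is a single point on the structures optimised there.

For the barriers, with the saddle point and the minima on both sides kept as optimised at B3LYP-D3(BJ)/def2-SVP, the barrier in electronic energy above the minimum at the reactant end of the path in the gas phase comes to 74.6 kcal/mol at B3LYP/def2-SVP, 76.0 kcal/mol at M06-2X/def2-TZVP and 73.2 kcal/mol at B3LYP-D3(BJ)/def2-SVP.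

The reaction energies come next. The calculation gives a reaction energy of 40.9 kcal/mol in electronic energy between the minima at the two ends of the path at B3LYP/def2-SVP//B3LYP-D3(BJ)/def2-SVP in the gas phase. The geometry's own level yields a reaction energy of 42.7 kcal/mol in electronic energy between the minima at the two ends of the path at B3LYP-D3(BJ)/def2-SVP in the gas phase. The third value is a reaction energy of 39.5 kcal/mol in electronic energy between the minima at the two ends of the path at M06-2X/def2-TZVP//B3LYP-D3(BJ)/def2-SVP in the gas phase.

Now the shifts of the barrier. For the dispersion term, at B3LYP-D3(BJ)/def2-SVP, in electronic energy, the D3(BJ) dispersion term lowers the barrier, counted from the minimum at the reactant end of the path, by 1.4 kcal/mol. For the other functional with its own basis set, going from B3LYP-D3(BJ)/def2-SVP to M06-2X/def2-TZVP//B3LYP-D3(BJ)/def2-SVP, in electronic energy in the gas phase, raises the barrier, counted from the minimum at the reactant end of the path, by 2.8 kcal/mol.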